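A: Start from the reactant, `[H]/[O+:6]=[C-:9]/[CH:3](C)/[C:1](C)=C/N`. C9 is drawn with a negative charge and is doubly bonded to O6, which carries a hydrogen and a positive charge. Next to C9 sits C3, a carbon with one hydrogen and one methyl group. C3 is also bonded to C1, and C1 bears a methyl group and a double bond to a carbon that holds an amino group.

B: And the product?

A: `C[C:1](=C\N)/[C:9]([OH:6])=[CH:3]\C`. C1 keeps its methyl group and its double bond, yet it is now attached to C9. So C9-C1 forms and C1-C3 breaks. C9-O6 drops to a single bond, leaving a hydroxyl group on C9, and C9-C3 rises to a double bond.

B: The whole alkenyl group shifts from one carbon to its neighbour, then. What do the reacting atoms look like at the saddle point?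

A: C1, C3 and C9 form a three-membered ring there. O6 lies outside that ring, attached to C9.

B: How high is the barrier, and how does the number depend on the level chosen? I need the convention before any value.

A: The convention is this: what follows is electronic energy at B3LYP-D3(BJ)/def2-SVP in the gas phase wherever nothing else is named, with each barrier counted from the minimum at the reactant end of the path.

B: Fine. What are the values, with the geometry's own level leading?

A: In the calculation, on the geometries optimised at B3LYP-D3(BJ)/def2-SVP, the saddle point's and those of the minima on both sides, the barrier in electronic energy above the minimum at the reactant end of the path in the gas phase comes to 22.6 kcal/mol at B3LYP-D3(BJ)/def2-SVP, 22.3 kcal/mol at B3LYP/def2-SVP and 26.0 kcal/mol at ωB97M-V/def2-TZVP.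

B: Take the level that keeps the basis set. What is its shift?

A: Here, set against B3LYP-D3(BJ)/def2-SVP, B3LYP/def2-SVP//B3LYP-D3(BJ)/def2-SVP moves the barrier, counted from the minimum at the reactant end of the path, by 0.3 kcal/mol, which counts as about the same, both in electronic energy in the gas phase.

B: And the remaining level?

A: For that one, set against B3LYP-D3(BJ)/def2-SVP, ωB97M-V/def2-TZVP//B3LYP-D3(BJ)/def2-SVP raises the barrier, counted from the minimum at the reactant end of the path, by 3.4 kcal/mol, both in electronic energy in the gas phase.

B: What about the reaction energy at the geometry's own level?

A: The two minima give a reaction energy in electronic energy between the minima at the two ends of the path at B3LYP-D3(BJ)/def2-SVP in the gas phase that comes to -47.2 kcal/mol.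

B: And at the other two levels, in the same order?

A: The single points yield a reaction energy in electronic energy between the minima at the two ends of the path at B3LYP/def2-SVP//B3LYP-D3(BJ)/def2-SVP in the gas phase that comes to -47.4 kcal/mol, and then a reaction energy in electronic energy between the minima at the two ends of the path at ωB97M-V/def2-TZVP//B3LYP-D3(BJ)/def2-SVP in the gas phase that comes to -44.1 kcal/mol.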